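What has to happen for `C[Si](C)(C)[CH:6]=[N+:8]=[N-:3].C1[CH:7]=[CH:2]1>>C[Si](C)(C)[C@@H:6]1[N:8]=[N:3][C@@H:2]2C[C@H:7]12` to go, and how high is the barrier of that step?

C6-C7 has to form and N3-C2 has to form: those are the two new bonds. Nothing breaks outright, yet C6-N8 drops to a single bond and C7-C2 drops to a single bond. Between N8 and N3 the drawing has a double bond on both sides of the arrow.

Now look at the partners one at a time. On the left, C6 carries one hydrogen and the trimethylsilyl group, and a double bond ties it to N8, which bears the formal plus charge. A second double bond ties N8 to N3, which bears the formal minus charge. That gives a chain of three atoms, and its two ends, C6 and N3, are the atoms that take on new partners. The other molecule is a three-membered ring: C7 and C2 share a double bond, each holds one hydrogen, and a methylene group closes the ring.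

Follow the atoms across. C6 joins C7 and N3 joins C2, so the chain of three adds over the two carbons of the double bond, all in the same step. At the saddle point the reacting atoms C6, C7, C2, N3 and N8 form a ring of five atoms.

In the product as drawn, C6, N8, N3, C2 and C7 make up a five-membered ring, which shares the bond between C7 and C2 with the three-membered ring. The silyl group stays on C6, the methylene group stays between C7 and C2, and the formal charges are gone.

Now for the height of that step.

No structure was relaxed in a solvent: each number there rests on single points at the gas-phase geometries and is set against the gas phase; energies are electronic, at B3LYP-D3(BJ)/def2-SVP, the barrier counted from the complex of the two partners; 0.5 kcal/mol or less counts as about the same.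

For this saddle point the calculation gives a barrier of 12.6 kcal/mol in the gas phase.

In the conductor-like model acetonitrile lowers the barrier by 0.1 kcal/mol and toluene leaves it unchanged to the tenth of a kcal/mol: both count as about the same as in the gas phase.

In SMD acetonitrile lowers the barrier by 0.2 kcal/mol and toluene leaves it unchanged to the tenth of a kcal/mol: both count as about the same as in the gas phase.

The conductor-like model and SMD lie within 0.5 kcal/mol of each other in the barrier, for each solvent.

The charges are IAO charges.

The labelled atoms are C6, N8 and N3 of the chain and C7 and C2 of the three-membered ring: at them C6-C7 forms, N3-C2 forms, C6-N8 drops to a single bond, C7-C2 drops to a single bond, and N8-N3 is drawn double on both sides.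

Signs aside, the labelled atoms bear 0.18 e less charge at the transition state than at the reactant end of the path.

Take 100 steps computed alike whose labelled atoms bear over 0.10 e less charge, signs aside, at the transition state: acetonitrile in the conductor-like model lowers the barrier in 31 of them, leaves it about the same in 36 and raises it in 33; this step is among the 36 with about the same barrier; in SMD acetonitrile leaves this step's barrier about the same.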